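`CC(C)/[CH:9]=[S+:1]/[O-:3].C1CC1[CH:6]=[CH2:4]>>CC(C)[C@@H:9]1[S:1][O:3][CH2:4][C@H:6]1C1CC1`

`CC(C)/[CH:9]=[S+:1]/[O-:3].CNC(=O)[CH:6]=[CH2:4]>>CNC(=O)[C@@H:6]1[C@@H:9](C(C)C)[S:1][O:3][CH2:4]1`

The two reactions drawn here belong to one class: read from left to right, each is a 1,3-dipolar cycloaddition of a sulfine (a thiocarbonyl oxide) to an alkene.

The single change between the two structures is the group on C6: the cyclopropyl member carries a three-membered carbon ring there, and the methylcarbamoyl member carries an amide, with its carbonyl carbon bonded to C6 and its nitrogen bearing one methyl and one hydrogen. Everything else is shared. The sulfine is the same molecule in both reactions: C9 carries an isopropyl group and one hydrogen and is double-bonded to S1, and S1 bears O3, with the formal positive charge on S1 and the formal negative charge on O3. In the alkene partner, C6 is double-bonded to C4, a methylene end, and C6 also holds one hydrogen. In both reactions, C9-C6 forms and O3-C4 forms. C9-S1 drops to a single bond, and C6-C4 drops to a single bond. No atom leaves either molecule. The changed group stands directly on C6, an atom of the new C9-C6 bond. Each product is a saturated five-membered ring running S1, O3, C4, C6, C9, with no formal charges, the isopropyl group on C9 and the changed group on C6.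

One set of geometries, from the gas phase, serves both media; for either member a barrier is the height above the separated molecules; which barrier is the lower is said only for gaps over 1.0 kcal/mol; the barriers are told in electronic energy, all of them at B3LYP-D3(BJ)/def2-SVP. Each member's transition state is the exo one; the endo paths are not compared here.

For the cyclopropyl member the barrier in the gas phase is 12.2 kcal/mol, for the methylcarbamoyl member it is 5.4 kcal/mol; between the two lies a gap of 6.8 kcal/mol, the methylcarbamoyl member being the lower.

The cyclopropyl member's barrier stands at 13.5 kcal/mol and the methylcarbamoyl member's at 7.4 kcal/mol in a conductor-like polarizable continuum model of toluene; the gap is 6.1 kcal/mol, and the lower barrier is the methylcarbamoyl member's.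

Set against the gas phase, the conductor-like model of toluene moves the cyclopropyl member's barrier by +1.3 kcal/mol and the methylcarbamoyl member's by +2.0 kcal/mol; the gap between the two, counted as the methylcarbamoyl member's barrier less the cyclopropyl member's, changes from -6.8 kcal/mol to -6.1 kcal/mol, by 0.7 kcal/mol.

Among 436 counted pairs that 356 reactions of the class form, by size, the median move is 1.2 kcal/mol for a barrier and 0.3 kcal/mol for a gap, and eight gaps of ten move by 0.6 kcal/mol or less; the order that is called in the gas phase, in 297 pairs, stands in the conductor-like model of toluene in 272, is turned round in none and is too close to call in 25; the count holds this pair too.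

Should a further pair of this class come up, what the gap is in the gas phase serves as the estimate in the conductor-like model of toluene, and 0.6 kcal/mol is what eight of ten keep within; a barrier by itself moves by 1.2 kcal/mol in the median, at least twice as far as a gap (0.3 kcal/mol); the 0.6 kcal/mol comes from the spread of the gaps' moves and holds nothing of the error of the continuum model.

This pair's gap moves by 0.7 kcal/mol, beyond the 0.6 kcal/mol that eight of ten keep; the pair's order holds: the methylcarbamoyl member has the lower barrier in the gas phase and in the conductor-like model of toluene.

How often such an estimate holds was counted on some computed cases of the class; for further cases it may hold less often.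

Oxidised sulfur needs a larger basis than def2-SVP. With the geometries unchanged, a better level, ωB97M-V/def2-TZVP, gives gas-phase barriers of 23.4 kcal/mol for the cyclopropyl member and 17.3 kcal/mol for the methylcarbamoyl member.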